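What happens to the bonds, and how high is the barrier, when `COC[C@@H]1C=CCOC1=O` splits into carbon dioxide and the diene `C=C/C=C\COC`?

The answer starts from the structures. The reactant is a six-membered ring of five carbons and one oxygen, labelled as `COC[C@@H:1]1[CH:8]=[CH:7][CH2:6][O:2][C:9]1=O`. C1 carries a methoxymethyl group and one hydrogen, and it is bonded to C8 and to the carbonyl carbon C9. C9 is bonded to the ring oxygen O2 and carries a second oxygen outside the ring, so an ester group makes up this part of the ring. On the other side of O2 stands C6, a methylene carbon, and C6 is bonded to C7. C7 and C8 each carry one hydrogen and share the ring's double bond. The methoxymethyl group is the one substituent on the ring apart from the carbonyl oxygen, and it stays on C1 in the product.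

The whole reaction is `COC[C@@H:1]1[CH:8]=[CH:7][CH2:6][O:2][C:9]1=O>>COC/[CH:1]=[CH:8]\[CH:7]=[CH2:6].O=[C:9]=[O:2]`. Two bonds break, C1-C9 and C6-O2. Both are ring bonds and they flank O2-C9, so C9 leaves with both of its oxygens as carbon dioxide, and O2-C9 rises to a double bond. That leaves the four carbons C1, C8, C7 and C6 as the backbone of the diene. In that backbone C1-C8 rises to a double bond, C7-C6 rises to a double bond, and C8-C7 drops to a single bond. The drawn structures show no new link between atoms that were apart.

Three questions remain open. How high is the barrier? Where on the path does the transition state lie? Do C1-C9 and C6-O2 break together or one after the other?

Before the path is followed, the terms need fixing: the level is B3LYP-D3(BJ)/def2-SVP in the gas phase and the energies are given in electronic energy, unless something else is named; a barrier is counted from the minimum at the reactant end of the path. Charges are IAO charges and bond orders are Wiberg bond orders in the IAO basis.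

Along the path, the things to watch are the length and the bond order of each of the two breaking bonds. 4% into the stretch of the path in which the bonds change, the electronic energy at B3LYP-D3(BJ)/def2-SVP in the gas phase stands at 15.5 kcal/mol above the minimum at the reactant end of the path; C1-C9 is 1.53 Å long (bond order 0.93), C6-O2 is 1.65 Å long (0.83).

The next place to look is the top of the path. The transition state comes at 51% of the stretch of the path in which the bonds change, and judged by how far the bond changes have come, the transition state is central. The reaction has to pass a barrier in electronic energy above the minimum at the reactant end of the path at B3LYP-D3(BJ)/def2-SVP in the gas phase that comes to 42.5 kcal/mol. Beside it stands a barrier in electronic energy above the minimum at the reactant end of the path at ωB97M-V/def2-TZVP//B3LYP-D3(BJ)/def2-SVP in the gas phase that comes to 47.7 kcal/mol.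

That leaves the timing of the two breaking bonds. Along the path the bonds change in one stage. At the transition state, C6-O2 is further along than C1-C9. Over the whole path, along the path C6-O2 changes before C1-C9. The mark for each bond is its midpoint: C6-O2 is half changed at 40% of the stretch of the path in which the bonds change, and C1-C9 is half changed at 60% of that stretch.

What remains to look at is the product end of the stretch, where C9 with its two oxygens and the backbone of the diene are parting. 98% into the stretch of the path in which the bonds change, the electronic energy at B3LYP-D3(BJ)/def2-SVP in the gas phase stands at 17.9 kcal/mol above the minimum at the reactant end of the path; C1-C9 is 2.37 Å long (bond order 0.08), C6-O2 is 2.51 Å long (0.02).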